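`Cl/[CH:9]=[CH:8]/[CH:2]=[CH2:6].CC(C)[CH:5]=[O:7]`

Before anything is computed, what can the drawings alone settle? Take the aldehyde first: in `CC(C)[CH:5]=[O:7]` the carbonyl carbon C5 carries an isopropyl group and one hydrogen, and it is double-bonded to O7. That partner is the same throughout. The other partner is a butadiene with the chain C6, C2, C8, C9. C6 is a bare methylene end in every member, and C2 and C8 carry one hydrogen each. Only C9 varies. Its group is a chlorine atom in `C=C/C=C/Cl`, a cyano group in `C=C/C=C/C#N`, a fluorine atom in `C=C/C=C/F`, a plain hydrogen in `C=CC=C` and a bromine atom in `C=C/C=C/Br`.

Where does that group stand relative to the bonds that change? Directly on a reacting atom. The whole change for the chloro member is `Cl/[CH:9]=[CH:8]/[CH:2]=[CH2:6].CC(C)[CH:5]=[O:7]>>CC(C)[C@@H:5]1[C@@H:9](Cl)[CH:8]=[CH:2][CH2:6][O:7]1`, and the other members run the same way. Two bonds form, C9-C5 and C6-O7, and none breaks. C5-O7 drops to a single bond, C9-C8 and C2-C6 each drop to a single bond, and C8-C2 rises to a double bond. The product is a ring of six atoms that holds O7, with the varied group on C9 next to C5. As drawn, the members fall into three groups: the three halogen members, with one halogen atom on C9; the cyano member, with a carbon triple-bonded to nitrogen on C9; and the hydrogen member, with a methylene end at C9 like the one at C6.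

What might one conclude from the structures alone? The forecaster reasoned that the diene would supply the electrons and that the carbonyl would take them on. A group on C9 should then matter through its electronic pull and through its size beside C5. Hydrogen was expected to give the lowest barrier of the five, with no pull on the diene and nothing beside the forming bond. The halogens should pull electron density from the diene and push some back through their lone pairs. The forecaster thought that fluorine would disturb the transition state least among them, as the smallest and the best at pushing back. Chlorine and then bromine were expected to come next, each larger than the one before. The forecaster argued that the cyano group would drain the diene with no lone pair to give back, and that it would carry the highest barrier of all.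

That is a ranking with five places, and it needs testing. Before any number is trusted, its terms have to be fixed: barriers are counted from the separated molecules; unless something else is named they are given in electronic energy, in the gas phase, at ωB97M-V/def2-TZVP//B3LYP-D3(BJ)/def2-SVP. Each member's transition state is the exo one; the endo paths are not compared here. On the ranking of the five, the blind forecast that the barriers would rise in the order the hydrogen member, the fluoro member, the chloro member, the bromo member and the cyano member does not hold: in rising order of the barrier in electronic energy above the separated molecules at ωB97M-V/def2-TZVP//B3LYP-D3(BJ)/def2-SVP in the gas phase: the cyano member, 26.4 kcal/mol; the bromo member, 27.5 kcal/mol, and the chloro member, 27.8 kcal/mol, and the hydrogen member, 27.9 kcal/mol, and the fluoro member, 28.4 kcal/mol, about the same.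

How much room is there between the members at all? The calculation spreads them over a range of 2.0 kcal/mol between the lowest and the highest value of the barrier in electronic energy above the separated molecules at ωB97M-V/def2-TZVP//B3LYP-D3(BJ)/def2-SVP in the gas phase in the series. A sceptic asks for a second reading of that spread, and the calculation offers a range of 1.5 kcal/mol between the lowest and the highest value of the barrier in electronic energy above the separated molecules at B3LYP-D3(BJ)/def2-SVP in the gas phase in the series.

Is the order of the barriers simply the order of the reaction energies? Each member has to be looked at. The calculation assigns a reaction energy of -27.6 kcal/mol in electronic energy between the separate, relaxed molecules of the two sides at ωB97M-V/def2-TZVP//B3LYP-D3(BJ)/def2-SVP in the gas phase for the chloro member. Next to it stands a reaction energy of -24.5 kcal/mol in electronic energy between the separate, relaxed molecules of the two sides at ωB97M-V/def2-TZVP//B3LYP-D3(BJ)/def2-SVP in the gas phase for the cyano member. Then comes a reaction energy of -27.3 kcal/mol in electronic energy between the separate, relaxed molecules of the two sides at ωB97M-V/def2-TZVP//B3LYP-D3(BJ)/def2-SVP in the gas phase for the fluoro member. The plain butadiene gives a reaction energy of -26.7 kcal/mol in electronic energy between the separate, relaxed molecules of the two sides at ωB97M-V/def2-TZVP//B3LYP-D3(BJ)/def2-SVP in the gas phase for the hydrogen member. The bromine-bearing diene gives a reaction energy of -28.4 kcal/mol in electronic energy between the separate, relaxed molecules of the two sides at ωB97M-V/def2-TZVP//B3LYP-D3(BJ)/def2-SVP in the gas phase for the bromo member.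

What, then, of the transition states themselves? Asking how far a bond has come needs one convention: bond orders are Wiberg bond orders in the IAO basis, at B3LYP-D3(BJ)/def2-SVP. The transition state is central in all five members. That leaves the two new bonds, taken one at a time. The bond at the carbon that bears the varied group comes first. In rising order of the length of C9-C5 at the transition state: the fluoro member, 2.06 Å, and the hydrogen member, 2.06 Å, about the same; the chloro member, 2.10 Å, and the bromo member, 2.11 Å, about the same; the cyano member, 2.19 Å. The other new bond joins the methylene end to the oxygen. In rising order of the length of C6-O7 at the transition state: the cyano member, 1.89 Å; the bromo member, 1.96 Å, and the chloro member, 1.97 Å, about the same; the fluoro member, 2.01 Å, and the hydrogen member, 2.02 Å, about the same. Do the bond orders say the same for that bond? In rising order of the share of its change in bond order that C6-O7 has made at the transition state: the hydrogen member, 36%, and the fluoro member, 37%, and the bromo member, 40%, and the chloro member, 40%, about the same; the cyano member, 47%. Back at the carbon with the varied group, the same measure remains to be read. C9-C5 has made 44% of its change in bond order at the transition state of the chloro member, and C9-C5 has made 39% of its change in bond order at the transition state of the cyano member. Among the remaining three, C9-C5 has made 45% of its change in bond order at the transition state of the fluoro member. Then C9-C5 has made 47% of its change in bond order at the transition state of the hydrogen member, and C9-C5 has made 44% of its change in bond order at the transition state of the bromo member.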